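`C/[N:1]=[N+:9](\C)[N-:4]c1cccc(Cl)c1.FC(F)(F)[C:8]#[CH:6]>>C[N:1]1[N:9](C)[N:4](c2cccc(Cl)c2)[C:8](C(F)(F)F)=[CH:6]1`

`C/[N:1]=[N+:9](\C)[N-:4]c1cccc(Cl)c1.C[C:8]#[CH:6]>>C[N:1]1[N:9](C)[N:4](c2cccc(Cl)c2)[C:8](C)=[CH:6]1`

Each of the two reactions drawn here, read from left to right, is a 1,3-dipolar cycloaddition of an azimine to an alkyne.

One group separates the two drawings: the alkyne carbon C8 bears a trifluoromethyl group in the trifluoromethyl member and a methyl group in the methyl member. Everything else is common to both. The azimine partner is an open chain of three nitrogen atoms, N1, N9 and N4. N1 carries a methyl group and is drawn with a double bond to the central N9. N9 carries a second methyl group and a formal positive charge. The terminal N4 carries a formal negative charge and a chlorophenyl group, with the chlorine in the meta position. The alkyne partner is terminal: C6 bears one hydrogen, and C6-C8 is the triple bond. In each reaction two bonds form, N1-C6 and N4-C8, and no drawn bond breaks. N1-N9 drops to a single bond, and C6-C8, triple in the alkyne, is drawn double in the product. The varied group sits directly on a reacting atom: C8 is the carbon that takes the new bond to N4. Each product is an uncharged ring of five atoms, with N1, N9, N4, C8 and C6 in that order around the ring.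

Every barrier below is computed at B3LYP-D3(BJ)/def2-SVP in the gas phase; which barrier is the lower is said only for gaps over 1.0 kcal/mol; either member's barrier starts from the separated molecules; both kinds of energy rest on the geometries computed at B3LYP-D3(BJ)/def2-SVP, and the harmonic frequencies are computed there too; for the free energies every molecule counts as an ideal gas at 1 atm and 298.15 K; at the saddle point the two molecules move as one: of two molecules' translation and rotation only one molecule's is left, and the free energy counts that loss where the electronic energy does not. In electronic energy the calculation gives 7.5 kcal/mol for the trifluoromethyl member and 11.5 kcal/mol for the methyl member; the gap is 4.0 kcal/mol, and the lower barrier is the trifluoromethyl member's. The trifluoromethyl member's barrier stands at 19.6 kcal/mol and the methyl member's at 24.1 kcal/mol in free energy: the trifluoromethyl member has the lower barrier, by 4.5 kcal/mol. Going from electronic energy to free energy, the barrier of the trifluoromethyl member moves by +12.1 kcal/mol, that of the methyl member by +12.6 kcal/mol; with its sign, as the methyl member's barrier less the trifluoromethyl member's, the gap reads +4.0 kcal/mol and then +4.5 kcal/mol: a move of 0.5 kcal/mol. Among 532 counted pairs that 359 reactions of the class form, by size, the median move is 13.1 kcal/mol for a barrier and 0.5 kcal/mol for a gap, and eight gaps of ten move by 1.0 kcal/mol or less; where the gap is called in electronic energy, in 355 pairs, the order holds in free energy in 315, turns in 1 and is too close to call in 39; this pair is one of those counted. As for a further pair of this class, the gap in free energy is estimated as the gap in electronic energy, plus or minus 1.0 kcal/mol in eight cases of ten; a single barrier is another matter: its median move, 13.1 kcal/mol, is at least twice the gap's, 0.5 kcal/mol; these numbers leave aside how near the harmonic treatment comes to the truth. Worked on this pair: a move of 0.5 kcal/mol, within the allowance of 1.0 kcal/mol; the order of the two holds, with the trifluoromethyl member the lower in electronic energy as in free energy.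

How often such an estimate holds was counted on some computed cases of the class; for further cases it may hold less often.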